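`CS(=O)(=O)[N:7]=[N+:5]=[N-:1].C[C:3](C)=[CH2:9]`

How does this azide join on to the alkene, and how high is the climb?

Good question; begin with the ring of five atoms in which the bonds change: N7, N5, N1, C3 and C9. Here is the reaction as drawn: `CS(=O)(=O)[N:7]=[N+:5]=[N-:1].C[C:3](C)=[CH2:9]>>CS(=O)(=O)[N:7]1[N:5]=[N:1][C:3](C)(C)[CH2:9]1`. Take the left-hand side atom by atom. The azide is a chain of three nitrogens, with N7 at one end carrying the methylsulfonyl group, N5 in the middle and N1 at the other end. The alkene has C3, which bears two methyl groups, joined by a double bond to C9, its methylene end. Now read the right-hand side. N7 is bonded to C9 and N1 is bonded to C3, so the five atoms have closed into a ring. The methylsulfonyl group stays on N7, and the two methyl groups stay on C3. Two new bonds form, N7-C9 and N1-C3. Of the old bonds, N7-N5 drops to a single bond, and C9-C3 drops to a single bond as well.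

As drawn, from left to right, this step is a 1,3-dipolar cycloaddition of an azide to an alkene.

The drawing tells you which atoms are joined at each side; the heights and distances between the two sides come from the calculation. Two conventions are worth fixing now. Unless something else is named, an energy here is an electronic energy at B3LYP-D3(BJ)/def2-SVP in the gas phase and a barrier is counted from the complex of the two partners. One more: charges are IAO charges and bond orders are Wiberg bond orders in the IAO basis.

Now walk the path from the reactant end. Along the path the bonds change in one stage. Where does the transition state lie? The transition state lies at 39% of the stretch of the path in which the bonds change. Keep your eye on N7 and C9, and on N1 and C3. How high does the energy stand at that spot, and how far apart are those atoms? 39% of the way along the stretch of the path in which the bonds change, the electronic energy at B3LYP-D3(BJ)/def2-SVP in the gas phase lies 22.8 kcal/mol above the complex of the two partners; N7-C9 measures 2.19 Å (bond order 0.32), N1-C3 measures 2.17 Å (0.33).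

What barrier does that make for the step? In the calculation the climb comes out as a barrier of 22.8 kcal/mol at B3LYP-D3(BJ)/def2-SVP in the gas phase, in electronic energy, above the complex of the two partners. Beside it stands a barrier of 26.0 kcal/mol at ωB97M-V/def2-TZVP//B3LYP-D3(BJ)/def2-SVP in the gas phase, in electronic energy, above the complex of the two partners.

How far have the two forming bonds come by then, measured by bond order? At the transition state the two forming bonds stand, on average, at 34% of their change in bond order; under 40% counts as early and over 60% as late, so it is early; the per cent of the stretch measures something else, the place on the way.

Then look once more at the two forming bonds, N7-C9 and N1-C3. 99% of the way along the stretch of the path in which the bonds change, the electronic energy at B3LYP-D3(BJ)/def2-SVP in the gas phase lies 11.0 kcal/mol below the complex of the two partners; N7-C9 measures 1.58 Å (bond order 0.91), N1-C3 measures 1.59 Å (0.89). From the point at 99% of that stretch the energy has 8.1 kcal/mol yet to fall to the minimum at the product end of the path. The calculation gives a reaction energy of -19.1 kcal/mol at B3LYP-D3(BJ)/def2-SVP in the gas phase, in electronic energy, between the minima at the two ends of the path.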